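Which bonds change in this step, `C[Si:2](C)(C)[C:5](c1cccc(C(F)(F)F)c1)=[O:9]>>C[Si:2](C)(C)[O:9][C:5]c1cccc(C(F)(F)F)c1`, and what sits at the reacting atoms?

Si2-O9 has to be made and Si2-C5 has to be broken. As drawn, from left to right, this step is a 1,2-shift of silicon from carbon to oxygen in an acylsilane.

Take the reactant. Si2 is a silicon atom with four carbon neighbours: three methyl groups and C5. C5 is the carbonyl carbon, and it carries Si2, the doubly bonded O9 and a benzene ring. O9 has C5 as its one neighbour. On that ring a trifluoromethyl group stands meta to the ring carbon attached to C5. As drawn, C5 has four bonds: two to O9, one to Si2 and one to the ring.

Now the product. Si2 is bonded to O9, and O9 bridges Si2 and C5. C5-O9 drops to a single bond. C5 has two neighbours, O9 and the ring carbon, and it bears no hydrogen. The product is a neutral carbene, and C5 is the carbene carbon. No atom carries a formal charge on either side of the arrow.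

One level serves throughout, B3LYP-D3(BJ)/def2-SVP, and the energies are electronic; the geometries are those optimised in the gas phase, and a solvent model enters by single-point energies on them; a barrier is counted from the reactant at its lowest located minimum. For this step a barrier of 36.2 kcal/mol in the gas phase stands beside one of 37.7 kcal/mol in a conductor-like polarizable continuum model of acetonitrile; the shift with the change of medium is +1.5 kcal/mol. Across the 105 steps counted in this class, the median of the shifts is +1.0 kcal/mol, and +0.2 kcal/mol to +1.7 kcal/mol is the span of eight in ten; this step, itself counted, lies within that span. Turning to a further step of this class, add 1.0 kcal/mol to its barrier in the gas phase to estimate the one in the conductor-like model of acetonitrile; that estimate has a margin of 0.8 kcal/mol, the span's greatest distance from the median; the margin is as wide as the shift scatters in the class and says nothing of a model's accuracy; the margin of this class is larger than half of its median shift (0.8 kcal/mol against 1.0 kcal/mol): in eight of ten counted steps the barrier shifts the same way, by +0.2 kcal/mol at one end and +1.7 kcal/mol at the other. On the present step 36.2 kcal/mol plus 1.0 kcal/mol comes out at 37.2 kcal/mol; in the conductor-like model of acetonitrile the calculation finds 37.7 kcal/mol; the two lie 0.5 kcal/mol apart, inside the margin; the barrier in the gas phase, left as it is, lies 1.5 kcal/mol from the value computed in the conductor-like model of acetonitrile.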